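The bonds to be made and broken stand in the reaction as drawn, `C[N-:7]/[NH+:6]=[C:2](/N)[CH2:4][CH3:5]>>C[N:7]([NH:6][C:2](N)=[CH2:4])[CH3:5]`: C5-N7 forms and C5-C4 breaks. Read from the drawing, the methyl carbon C5 leaves C4 and ends up on N7, which bears one methyl group in the reactant and two in the product. C2-C4 rises to a double bond and C2-N6 drops to a single bond in the same step. The reactant carries formal charges on N7 and N6, and the product carries none.

Before any energy, what has to be known is where the structures come from. The saddle point and the minima on both sides were optimised at B3LYP-D3(BJ)/def2-SVP, in the gas phase. Every other level below is a single point on those structures. Two questions are open. How high is the barrier to this shift of C5? And how far does the number differ from one level to the next?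

For the counting, barriers are counted from the minimum at the reactant end of the path; unless something else is named they are given in electronic energy, in the gas phase, at B3LYP-D3(BJ)/def2-SVP. On the level of the geometry, the calculation gives a barrier of 59.0 kcal/mol in electronic energy above the minimum at the reactant end of the path at B3LYP-D3(BJ)/def2-SVP in the gas phase. The two ends of the path are separated by a reaction energy in electronic energy between the minima at the two ends of the path at B3LYP-D3(BJ)/def2-SVP in the gas phase that comes to -12.6 kcal/mol.

Does a second level give the same figures? A single point on the same structures has a barrier of 60.6 kcal/mol in electronic energy above the minimum at the reactant end of the path at B3LYP/def2-SVP//B3LYP-D3(BJ)/def2-SVP in the gas phase. For the two ends of the path, this calculation has a reaction energy in electronic energy between the minima at the two ends of the path at B3LYP/def2-SVP//B3LYP-D3(BJ)/def2-SVP in the gas phase that comes to -12.1 kcal/mol. How large is the difference in the barrier? Set against B3LYP-D3(BJ)/def2-SVP, B3LYP/def2-SVP//B3LYP-D3(BJ)/def2-SVP raises the barrier, counted from the minimum at the reactant end of the path, by 1.7 kcal/mol, both in electronic energy in the gas phase.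

Again on those structures, the remaining single point arrives at a barrier of 60.8 kcal/mol in electronic energy above the minimum at the reactant end of the path at M06-2X/def2-TZVP//B3LYP-D3(BJ)/def2-SVP in the gas phase. The two ends of the path now stand apart by a reaction energy in electronic energy between the minima at the two ends of the path at M06-2X/def2-TZVP//B3LYP-D3(BJ)/def2-SVP in the gas phase that comes to -16.4 kcal/mol. What is the difference in the barrier this time? Set against B3LYP-D3(BJ)/def2-SVP, M06-2X/def2-TZVP//B3LYP-D3(BJ)/def2-SVP raises the barrier, counted from the minimum at the reactant end of the path, by 1.8 kcal/mol, both in electronic energy in the gas phase.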